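Look for the ring of atoms in which the bonds change, and read it off the reaction as drawn: `[CH2:8]=[N+:3]=[N-:4].COC(=O)[C:6](SC)=[CH2:5]>>COC(=O)[C@:6]1(SC)[N:4]=[N:3][CH2:8][CH2:5]1`. Which atoms make up that ring? From diazomethane, `[CH2:8]=[N+:3]=[N-:4]`, come three: the carbon C8, the central nitrogen N3 with its formal plus charge, and the terminal nitrogen N4 with its formal minus charge. From the alkene, `[CH2:5]=[C:6](SC)C(=O)OC`, come two: the methylene end C5 and the substituted carbon C6, which carries the methyl ester group and the methylsulfanyl group. At the saddle point these reacting atoms form a ring of five atoms. You can trace it with a pencil: from C8 to N3, on to N4, across to C6, along to C5 and across again to C8.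

Which new bonds close it? Two bonds form in the same step: C8-C5 joins the two carbon ends, and N4-C6 joins the terminal nitrogen to the substituted carbon. What becomes of the double bonds you see in the reactants? C8-N3 drops to a single bond, and C5-C6 drops to a single bond. N3-N4 is drawn as a double bond on both sides of the arrow, and the plus and minus charges drawn on N3 and N4 are absent from the product.

So what do you hold at the end? The product, `COC(=O)[C@@:6]1(SC)[CH2:5][CH2:8][N:3]=[N:4]1`, is a five-membered ring, read round as C6, N4, N3, C8, C5. C6 now bears four different substituents, N4, C5, the ester group and the methylsulfanyl group, so it is a stereocentre.

How high is the pass that leads from the two partners to this ring?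

Energies are electronic, at B3LYP-D3(BJ)/def2-SVP; the barrier is counted from the complex of the two partners; each number in a solvent rests on single points at the gas-phase geometries and is set against the gas phase; 0.5 kcal/mol or less counts as about the same. The calculation gives a barrier of 11.3 kcal/mol in the gas phase. C6 stays the one ring atom that carries the ester group and the methylsulfanyl group. With the conductor-like model, acetonitrile lowers the barrier by 2.7 kcal/mol; toluene lowers it by 1.4 kcal/mol. C5 and C8 end up as the two methylene groups of the ring. With SMD, acetonitrile lowers the barrier by 3.0 kcal/mol; toluene lowers it by 1.7 kcal/mol. For each solvent the two continuum models, the conductor-like one and SMD, give barriers within 0.5 kcal/mol of each other. The charges are IAO charges. The labelled atoms are the ring atoms as drawn, C8, N3, N4, C5 and C6; at them C8-C5 and N4-C6 form, and C8-N3 and C5-C6 each drop to a single bond. At the transition state the labelled atoms bear 0.22 e less charge, signs aside, than at the reactant end of the path. Of every 100 steps computed alike whose labelled atoms bear over 0.10 e less charge, signs aside, at the transition state, acetonitrile in the conductor-like model lowers the barrier in 31, leaves it about the same in 36 and raises it in 33: this step is one of the 31 with the lower barrier; in SMD acetonitrile lowers this step's barrier.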